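`[nH]1c2c[cH:7][c:6](nc2cc1)[NH:5][C:4]([c:3]1ccc(c(Cl)c1)F)=[O:1]`

On the carbon end of the bond C4-N5 sit the carbonyl oxygen O1 and C3, a member of a benzene ring that carries chlorine and fluorine on neighbouring ring carbons. On the nitrogen end sit H5 and C6, a member of a pyridine ring fused to a pyrrole ring, with C7 as the neighbour of C6 on the side away from the ring nitrogen. The whole molecule reads `[nH]1c2c[cH:7][c:6](nc2cc1)[NH:5][C:4]([c:3]1ccc(c(Cl)c1)F)=[O:1]`. The motion is a rotation about the bond from carbon to nitrogen in an N-aryl amide. Each ring hangs on a single bond of its own, C4-C3 on the carbonyl side and N5-C6 on the nitrogen side. The source of energies and structures is OrbMol v2, a neural network potential. The drawing fixes the connections and leaves the shape open. Where do the groups around the bond stand at each stage? How far does C4-N5 stretch on the way up, and does N5 keep its three neighbours in one plane? Do the bonds to the rings stay idle while the amide turns? How high is the top, and where does the step end?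

The positions of the groups come first. At the outset C6 stands on the side of O1, and at the finish H5 does. At the outset the torsion angle O1-C4-N5-H5 is about 170°, at the top 66°, at the finish about 15°. The dihedral angle O1-C4-N5-C6 reads -61° at the top, against about 0° at the outset and about -165° at the finish. At the top C6 and H5 straddle the carbonyl plane and lean toward O1.

The bond lengths around the carbonyl carbon and the geometry at nitrogen come next. At the outset C4-N5 is 1.36 Å, at the top 1.44 Å, at the finish 1.37 Å. C4-O1 goes from 1.22 Å through 1.20 Å at the top to 1.22 Å. The sum of the three bond angles at N5 is 359° at the outset, about 340° at the top and 360° at the finish.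

The rings complete the picture. N5-C6 turns as well on the way: the twist about N5-C6 (zero when flat) moves from about 10° through about 40° at the top to about 35°. The group joined through C4-C3 turns as well, and C4-C3 stands at 1.49 Å at the top, against 1.50 Å at the outset and 1.50 Å at the finish. OrbMol v2 imitates ωB97M-V in def2-TZVPD. With the shape at the three points in hand, the energies follow. Barriers count from the starting minimum, as gas-phase electronic energy. The path from the outset crosses a saddle point 14.2 kcal/mol above the start. The path started from a single starting conformer. The step ends 4.1 kcal/mol above its start, and the same top presents a barrier of 10.1 kcal/mol for the way back. Only one of the two paths over the top was calculated.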